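Could you show me how far along its path the saddle point of this step lies, and where that stands among steps of its kind?

Let us begin at the reactant end of the path, where every bond still stands as drawn on the left of this reaction: `CC[S:5]C.Clc1ccc([C:9](=[O:4])[O:7][OH:6])cc1>>CC[S@:5](C)=[O:6].Clc1ccc([C:9]([OH:4])=[O:7])cc1`.

The step drawn here, read from left to right, is an oxidation of a sulfide or thiophene at sulfur by a peracid.

Take the left side one molecule at a time. One partner, `CC[S:5]C`, is ethyl methyl sulfide: S5 carries an ethyl group and a methyl group, and those two carbon neighbours are all that is bonded to it. The other partner, `[O:4]=[C:9]([O:7][OH:6])c1ccc(Cl)cc1`, is para-chloroperbenzoic acid. Read its atoms from the ring outward: a benzene ring with a chlorine atom para to C9, then C9 itself, then O7, then O6, then H6. C9 holds O4 by a double bond and O7 by a single bond. O7 and O6 are joined by the single oxygen-oxygen bond of the peroxy group, and O6 has just two neighbours, O7 and H6.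

Now look across to the right side and ask what has to change. There stand ethyl methyl sulfoxide, `CC[S@:5](C)=[O:6]`, and para-chlorobenzoic acid, `[O:7]=[C:9]([OH:4])c1ccc(Cl)cc1`. S5 has O6 as a third neighbour, with its ethyl and methyl groups as they were, so S5-O6 is a new bond. O6 has parted from both of its old neighbours: O6-O7 breaks, and O6-H6 breaks. H6 stays in the system, for it is bonded to O4 in the acid, so H6-O4 forms. That makes two bonds forming and two breaking, all in the same step.

Around C9 the two oxygens exchange their roles. O7-C9 rises to a double bond, and C9-O4 drops to a single bond. O4, the carbonyl oxygen on the left, is the hydroxyl oxygen on the right, and O7, a peroxy oxygen on the left, is the carbonyl oxygen on the right. The chlorinated ring stays bonded to C9 from one end of the path to the other.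

How much of those four changes has been made when the path reaches its saddle point, and where does this step stand among its like?

At B3LYP-D3(BJ)/def2-SVP in the gas phase: electronic energies, counted from the complex of the two partners; a bond's progress is the share made of its change in Wiberg bond order between the path's two ends.

This step's barrier is 13.3 kcal/mol and its reaction energy -44.3 kcal/mol.

The saddle point has S5-O6 at 2.20 Å (bond order 0.42), H6-O4 at 1.71 Å (bond order 0.12), O6-H6 at 1.00 Å (bond order 0.73) and O6-O7 at 1.79 Å (bond order 0.54).

25%: so far, on the mean, the four forming and breaking bonds have come at the saddle point; over 74 steps of the class, computed alike, the median is 26%, and the middle eight tenths run from 22% to 32%: this step lies inside that span.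

Of these steps the half with a reaction energy of -41.7 kcal/mol or under has its saddle points at a median of 24%, the other half at 28%: in this class the bonds have come less far at the saddle points of the more downhill steps; this step is of the more downhill half.

Three classes computed alike, in the order of their median reaction energies, each with that median and with the median of how far the bonds have come at its saddle points: this step's own class, 74 steps: -41.7 kcal/mol, 26%; 35 steps of the kind a selenoxide syn elimination: -6.7 kcal/mol, 46%; 75 steps of the kind a 1,3-shift of a silyl group from nitrogen to oxygen: +4.7 kcal/mol, 50%.

Within 6 points of the median of this step's class: there lie eight of ten or more of its steps, and so much a next step of the class has to allow for; less far the more downhill that next step is. Oxidised sulfur needs a larger basis than def2-SVP. With the geometries unchanged, a better level, ωB97M-V/def2-TZVP, gives this step a reaction energy of -55.4 kcal/mol. At ωB97M-V/def2-TZVP the median reaction energy for this step's class would be about -52 kcal/mol in place of -41.7 kcal/mol.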